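I start with what is drawn. The diene is `[CH2:8]=[CH:2][CH:7]=[CH2:9]`, four carbons, hydrogens only, with C8 and C9 as its methylene ends and C2 and C7 in the middle. The other molecule is `O=C/[CH:5]=[CH:4]/Cl`. Its C5 carries the aldehyde group and its C4 carries the chlorine, the two on opposite sides of the double bond.

Now the bonds. C8-C5 forms. C9-C4 forms. C2-C7 rises to a double bond. C8-C2 drops to a single bond, and C7-C9 drops to a single bond. C5-C4 drops to a single bond too. The product is `O=C[C@H]1CC=CC[C@@H]1Cl`, a six-membered carbocycle with one double bond left in it. At the transition state the reacting atoms form a ring of six atoms, and the shape is endo, with the aldehyde's carbonyl group s-cis to the reacting C5-C4 double bond.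

How high is the climb? The forecaster reasoned that the aldehyde group on C5 makes the alkene more reactive toward the diene than a bare alkene would be. It reasoned that a substituent on each alkene carbon should push the barrier up again somewhat. It thought that turning the diene into its reactive form would cost a little as well. For the reaction energy, the forecaster argued that two pi bonds traded for two sigma bonds should release a lot of energy.

I need a convention before any energy: the level is ωB97M-V/def2-TZVP//B3LYP-D3(BJ)/def2-SVP in the gas phase and the energies are given in electronic energy, unless something else is named; a barrier is counted from the separated molecules. The saddle point then stands as a 17.5 kcal/mol barrier in electronic energy above the separated molecules at ωB97M-V/def2-TZVP//B3LYP-D3(BJ)/def2-SVP in the gas phase. On this height, the blind forecast of 16.0 kcal/mol for the barrier in electronic energy above the separated molecules at ωB97M-V/def2-TZVP//B3LYP-D3(BJ)/def2-SVP in the gas phase came out 1.5 kcal/mol too low, which counts as a hit. The blind forecast of -38.0 kcal/mol for the reaction energy in electronic energy between the separate, relaxed molecules of the two sides at ωB97M-V/def2-TZVP//B3LYP-D3(BJ)/def2-SVP in the gas phase came out 9.4 kcal/mol too high.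

Next I go through the kinds of energy. Zero-point energy is the vibrational energy that a molecule keeps even in its lowest vibrational state. With it I get a 19.6 kcal/mol barrier in electronic energy with zero-point energy above the separated molecules at ωB97M-V/def2-TZVP//B3LYP-D3(BJ)/def2-SVP in the gas phase. The enthalpy version is an 18.5 kcal/mol barrier in enthalpy above the separated molecules at ωB97M-V/def2-TZVP//B3LYP-D3(BJ)/def2-SVP in the gas phase. Then comes the free energy, a 32.4 kcal/mol barrier in free energy (harmonic, 1 atm) above the separated molecules at ωB97M-V/def2-TZVP//B3LYP-D3(BJ)/def2-SVP in the gas phase. Treating the low modes differently gives a 32.7 kcal/mol barrier in free energy (low modes after Grimme, 1 atm) above the separated molecules at ωB97M-V/def2-TZVP//B3LYP-D3(BJ)/def2-SVP in the gas phase. I switch the standard state and find a 30.5 kcal/mol barrier in free energy (harmonic, 1 M) above the separated molecules at ωB97M-V/def2-TZVP//B3LYP-D3(BJ)/def2-SVP in the gas phase. With both changes made, the same saddle point has a 30.8 kcal/mol barrier in free energy (low modes after Grimme, 1 M) above the separated molecules at ωB97M-V/def2-TZVP//B3LYP-D3(BJ)/def2-SVP in the gas phase.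

Now I keep the geometries and vary the level. Side by side, keeping the structures of the saddle point and of the minima on both sides as B3LYP-D3(BJ)/def2-SVP gave them, the barrier in electronic energy above the separated molecules in the gas phase is 10.7 kcal/mol at B3LYP-D3(BJ)/def2-SVP, 20.6 kcal/mol at B3LYP/6-31G(d), 14.2 kcal/mol at M06-2X/6-311+G(d,p), 19.2 kcal/mol at ωB97X-D/def2-TZVP and 17.5 kcal/mol at ωB97M-V/def2-TZVP. As shifts: set against B3LYP-D3(BJ)/def2-SVP, B3LYP/6-31G(d)//B3LYP-D3(BJ)/def2-SVP raises the barrier, counted from the separated molecules, by 9.8 kcal/mol, both in electronic energy in the gas phase. Likewise, set against B3LYP-D3(BJ)/def2-SVP, M06-2X/6-311+G(d,p)//B3LYP-D3(BJ)/def2-SVP raises the barrier, counted from the separated molecules, by 3.5 kcal/mol, both in electronic energy in the gas phase. And finally, set against B3LYP-D3(BJ)/def2-SVP, ωB97X-D/def2-TZVP//B3LYP-D3(BJ)/def2-SVP raises the barrier, counted from the separated molecules, by 8.5 kcal/mol, both in electronic energy in the gas phase.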